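In `CO/[CH:7]=[CH:4]/[CH:1]=[O:3]` a methoxy group sits on C7, and the oxygen O3 is double-bonded to C1 at the other end of a chain of four atoms, O3, C1, C4 and C7. In `C[C:9](C)=[CH2:6]` two methyl groups sit on C9, and C6 next to it is a bare methylene end. The drawn product is `CO[C@@H:7]1[CH:4]=[CH:1][O:3][C:9](C)(C)[CH2:6]1`, a ring of six atoms with one oxygen in it, where the methoxy group still sits on C7 and both methyl groups still sit on C9.

Two bonds form, C7-C6 and O3-C9, and these close the ring. C4-C1 rises to a double bond. C7-C4, C1-O3 and C6-C9 each drop to a single bond. As drawn, from left to right, this step is a hetero-Diels-Alder reaction of a heterodiene with an alkene.

What would the groups on C7 and C9 lead one to expect? The forecaster reasoned that the methoxy group on C7 would work against a pairing with an alkene that carries two methyl groups, and that this mismatch would raise the barrier. It reasoned that C9 could carry positive charge and that O3 would be the most nucleophilic end of the chain. The forecaster concluded that O3-C9 would therefore change before C7-C6. The forecaster expected no intermediate, so the path should run in one stage. The forecaster judged that such a barrier and a mismatched pairing would place the transition state late.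

Now the path itself. Unless the sentence names something else, read every energy as electronic energy at B3LYP-D3(BJ)/def2-SVP in the gas phase and every barrier as measured from the complex of the two partners. Bond orders are Wiberg bond orders in the IAO basis and charges are IAO charges. The atoms to look at are C7 and C6 on one side, O3 and C9 on the other. Once 24% of the stretch of the path in which the bonds change lies behind, the electronic energy at B3LYP-D3(BJ)/def2-SVP in the gas phase has come to 17.4 kcal/mol above the complex of the two partners; C7-C6 measures 2.32 Å (bond order 0.16), O3-C9 measures 2.36 Å (0.09).

Where does the transition state lie? The transition state lies at 50% of the stretch of the path in which the bonds change. The blind forecast that the transition state would be late does not hold: early or late is judged here by the bond orders: on average the two forming bonds have come 41% of their way at the transition state (early under 40%, late over 60%), which makes it central; the place on the way, in per cent of the stretch, is a second measure.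

How high is the barrier? It comes out as a barrier of 28.2 kcal/mol in electronic energy above the complex of the two partners at ωB97M-V/def2-TZVP//B3LYP-D3(BJ)/def2-SVP in the gas phase. Next to that stands a barrier of 25.0 kcal/mol in electronic energy above the complex of the two partners at B3LYP-D3(BJ)/def2-SVP in the gas phase. The blind forecast of 27.0 kcal/mol for the barrier in electronic energy above the complex of the two partners at B3LYP-D3(BJ)/def2-SVP in the gas phase lies 2.0 kcal/mol over the calculated value and counts as a hit.

Do the two new bonds change together or one after the other? C7-C6 reaches half of its change at 49% of the stretch of the path in which the bonds change, and O3-C9 reaches half of its change at 63% of that stretch. At the transition state, O3-C9 is less advanced than C7-C6. As to the sequence, the blind forecast that O3-C9 would change before C7-C6 along the path has the numbers leaning against it: they put C7-C6 ahead, though not by enough on every measure for a firm call.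

How many stages does the path have? The forecast that the path would run in one stage holds: the path has a single stage.

Return to C7, C6, O3 and C9. Once 75% of the stretch of the path in which the bonds change lies behind, the electronic energy at B3LYP-D3(BJ)/def2-SVP in the gas phase has come to 13.5 kcal/mol above the complex of the two partners; C7-C6 measures 1.68 Å (bond order 0.86), O3-C9 measures 1.90 Å (0.59). The path goes on beyond the point at 75% of that stretch: the energy there is still 30.1 kcal/mol above the minimum at the product end of the path. The calculation finds a -16.6 kcal/mol reaction energy in electronic energy between the minima at the two ends of the path at B3LYP-D3(BJ)/def2-SVP in the gas phase.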